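I begin with the drawing: `CC1(O)[CH2:1][CH:6]1[OH:7].C[CH:2]=[CH2:3]>>CC(O)([CH2:1][CH:2](C)[CH3:3])[CH:6]=[O:7]`. C6 sits in a three-membered ring and carries the oxygen O7, which holds H7. C1 is the ring methylene next to C6. The third ring carbon bears a methyl group and another hydroxyl group. On the alkene, C2 bears a methyl group and C3 is the methylene end.

Now I list the changes. C3-H7 and C2-C1 are new bonds. O7-H7 and C1-C6 break. C6-O7 rises to a double bond. C2-C3 drops to a single bond. So H7 moves from O7 to C3. C1 gives up C6 and takes C2. I check this against the right side of the drawing. C6 is now a carbonyl carbon with O7 on it. C3 is now a methyl group, and C2 holds two methyl groups. C1 is a methylene between C2 and the old ring carbon. That old ring carbon keeps its methyl and hydroxyl groups. The ring is gone. The reacting atoms O7, C6, C1, C2, C3 and H7 form a ring of six atoms in the transition state.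

What would one expect from these structures alone? I take the forecaster's reasoning and set it down before any energy. The forecaster reasoned that the barrier would be set by an unactivated alkene taking a new carbon-carbon bond and by the breaking of an oxygen-hydrogen bond. The forecaster expected carbon-carbon bond formation and ring opening to dominate the transition state. It thought the hydroxyl on the neighbouring ring carbon would ease the ring opening once C1 began to bond. It reasoned that the hydrogen transfer would lag and complete past the barrier, so the path would run in two stages. The forecaster expected O7-H7 to lengthen before C3-H7 had meaningfully formed. It reasoned that the forming C2-C1 bond and the breaking ring bond would govern the transition state and place it midway between complex and product.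

Now I walk the path from the reactant end. Energies need a convention. The level is B3LYP-D3(BJ)/def2-SVP in the gas phase and the energies are given in electronic energy, unless something else is named; a barrier is counted from the complex of the two partners. Bond changes need one too. Bond orders are Wiberg bond orders in the IAO basis.

I watch four bonds: the two around H7, then C1-C6 and C2-C1. On the climb, at 25% of the stretch of the path in which the bonds change the electronic energy at B3LYP-D3(BJ)/def2-SVP in the gas phase is 36.8 kcal/mol above the complex of the two partners, with C3-H7 at 1.43 Å (bond order 0.33), C2-C1 at 2.45 Å (0.18), O7-H7 at 1.16 Å (0.53), C1-C6 at 1.78 Å (0.70).

Where is the top? The transition state lies at 31% of the stretch of the path in which the bonds change. Here the calculation gives a barrier in electronic energy above the complex of the two partners at B3LYP-D3(BJ)/def2-SVP in the gas phase that comes to 40.4 kcal/mol. Beside it stands a barrier in electronic energy above the complex of the two partners at ωB97M-V/def2-TZVP//B3LYP-D3(BJ)/def2-SVP in the gas phase that comes to 48.2 kcal/mol. The blind forecast of 32.0 kcal/mol for the barrier in electronic energy above the complex of the two partners at B3LYP-D3(BJ)/def2-SVP in the gas phase was 8.4 kcal/mol too low. As to where the top stands, the blind forecast that the transition state would be central holds: judged by how far the bond changes have come, the transition state is central.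

What do the bonds look like at the top? I take the two bonds of H7. O7-H7 and C3-H7 are about equally far along at the transition state. Next I want their midpoints along the path. O7-H7 is half changed at 28% of the stretch of the path in which the bonds change, and C3-H7 is half changed at 29% of that stretch. For the sequence of this pair, the blind forecast that O7-H7 would change before C3-H7 along the path stays open: the calculation does not settle it.

I leave the hydrogen and turn to the carbon skeleton. At the transition state, C1-C6 is less advanced than O7-H7. At the transition state, C2-C1 is less advanced than O7-H7. Now the midpoints of these two. C1-C6 is half changed at 36% of the stretch of the path in which the bonds change, and C2-C1 is half changed at 41% of that stretch. The blind forecast that the hydrogen transfer would lag does not hold: both bonds of H7 are half changed before either of these.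

One more look at the same four bonds. Beyond the top, at 50% of the stretch of the path in which the bonds change the electronic energy at B3LYP-D3(BJ)/def2-SVP in the gas phase is 33.2 kcal/mol above the complex of the two partners, with C3-H7 at 1.13 Å (bond order 0.80), C2-C1 at 2.31 Å (0.60), O7-H7 at 1.61 Å (0.12), C1-C6 at 1.98 Å (0.29). The point at 50% of that stretch is not the path's end: its energy stands 73.8 kcal/mol above the minimum at the product end of the path. The step has a reaction energy of -40.6 kcal/mol in electronic energy between the minima at the two ends of the path at B3LYP-D3(BJ)/def2-SVP in the gas phase.

How many stages does the path have? The blind forecast that the path would run in two stages does not hold: the path runs in one stage.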